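`c1coc(-c2cc[n:4][c:9]([N:7]=[N+:3]=[N-:5])c2)c1`

On the ring carbon C9 sits the azido group, attached through N7, with N3 in the middle of the chain and N5 at its free end. Next to C9 stands the pyridine nitrogen N4, which carries no group. The other neighbour of C9 is a ring carbon bearing hydrogen, and the next carbon round the ring carries the furan ring, joined through the furan carbon beside its oxygen. The furan ring therefore stands on neither reacting atom and is one ring atom removed from C9. The other neighbour of N4 is also a ring carbon bearing hydrogen. The reactant is `[N-:5]=[N+:3]=[N:7][c:9]1cc(-c2ccco2)cc[n:4]1`, a pyridine with these two substituents and no others. As drawn, its azido chain has a formal plus charge on N3 and a formal minus charge on N5.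

The free end of the chain bonds to the ring nitrogen: N4-N5 forms, and C9-N7 gains double-bond character. No bond breaks as drawn, and no atom enters or leaves. The whole step is `c1coc(-c2cc[n:4][c:9]([N:7]=[N+:3]=[N-:5])c2)c1>>c1coc(-c2cc[n:4]3[n:5][n:3][n:7][c:9]3c2)c1`.

The atoms N4, N5, N3, N7 and C9 make up a new five-membered ring of four nitrogens and one carbon. This ring shares N4 and C9 with the six-membered ring of the former pyridine. The product is `c1coc(-c2cc[n:4]3[n:5][n:3][n:7][c:9]3c2)c1`, a fused bicycle with no formal charges as drawn, in which N4 has three ring neighbours: N5, C9 and its hydrogen-bearing carbon. The furan ring comes through unchanged on the same carbon, one ring atom removed from the fusion carbon C9.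

57 reactions that we have computed ourselves make up a card of this reaction's class: each, as drawn, an azide-tetrazole ring closure, each with a path that joins its two ends; all of them start from a 2-azidopyridine with a group at position 4. A barrier counts from the minimum at the reactant end of the path; all energies are electronic, at ωB97M-V/def2-TZVP//B3LYP-D3(BJ)/def2-SVP in the gas phase. Eight of ten barriers of the card lie between 19.7 kcal/mol and 20.4 kcal/mol; the median is 20.1 kcal/mol. Tried on its own members, each left out in turn, the median of the others misses the calculated barrier by 0.2 kcal/mol on the mean; 100% of these estimates lie within two kcal/mol. Made without this reaction, the estimate is 20.1 kcal/mol. Its calculated barrier is 20.1 kcal/mol. Against the card's middle eight tenths this barrier lies inside the span. The estimate came out exactly right, to the tenth; the card's mean error is 0.2 kcal/mol. At the saddle point, for N4-N5 the card's middle eight tenths run from 1.97 Å to 1.99 Å, the card's estimate is 1.98 Å, the calculated length 1.98 Å. Judged by how far the bond changes have come, the transition state is early.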